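Look at the two molecules before you think about any energy. The diene `[CH2:6]=[CH:5]/[CH:9]=[CH:1]/[N+](=O)[O-]` carries a nitro group on C1, and from there the chain runs through C9 and C5 out to the plain methylene end C6. The alkene `[CH2:4]=[CH:3]C(=O)C(F)(F)F` has a ketone carbon on C3, with a trifluoromethyl group on the far side of that carbonyl, and C4 is again a bare methylene end. What has to happen to reach `O=C([C@H:3]1[CH2:4][CH2:6][CH:5]=[CH:9][C@H:1]1[N+](=O)[O-])C(F)(F)F`? Two bonds form: C6-C4 is a new bond and C1-C3 is a new bond. Inside the diene, C6-C5 drops to a single bond, C9-C1 drops to a single bond, and C5-C9 rises to a double bond. In the alkene, C4-C3 drops to a single bond. The product is a cyclohexene in which the nitro-bearing carbon and the acyl-bearing carbon are neighbours. At the saddle point the reacting atoms form a ring of six atoms, the diene is s-cis, and the approach is endo.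

Now you want a height for that saddle point. How high is it, and counted from where? A convention comes first: energies are given in electronic energy at ωB97M-V/def2-TZVP//B3LYP-D3(BJ)/def2-SVP in the gas phase, unless something else is named, and a barrier is counted from the separated molecules. On that footing the calculation finds a 14.4 kcal/mol barrier in electronic energy above the separated molecules at ωB97M-V/def2-TZVP//B3LYP-D3(BJ)/def2-SVP in the gas phase.

Is that the one number you can quote? Think about the starting point of the count. What do you get if you begin where the two molecules have already met? The same saddle point then stands as a 16.2 kcal/mol barrier in electronic energy above the complex of the two partners at ωB97M-V/def2-TZVP//B3LYP-D3(BJ)/def2-SVP in the gas phase. How far apart do the two zeros lie at the level that produced the geometries? There, counted from the complex of the two partners the barrier in electronic energy at B3LYP-D3(BJ)/def2-SVP in the gas phase is 4.2 kcal/mol higher than counted from the separated molecules. Keep basis-set superposition in mind: with a double-zeta basis, partners that sit close use each other's basis functions, so the complex and the saddle point both come out a few kcal/mol too low relative to the separated molecules.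

Next, hold every geometry still and change only the level of theory. What does each one give for the same climb? Side by side, keeping the structures of the saddle point and of the minima on both sides as B3LYP-D3(BJ)/def2-SVP gave them, the barrier in electronic energy above the separated molecules in the gas phase is 6.5 kcal/mol at B3LYP-D3(BJ)/def2-SVP, 6.2 kcal/mol at B3LYP-D3(BJ)/6-31G(d), 9.2 kcal/mol at M06-2X/6-31G(d), 15.7 kcal/mol at ωB97X-D/def2-TZVP and 14.4 kcal/mol at ωB97M-V/def2-TZVP. You can also read each against the geometry's own level. With the other small basis, going from B3LYP-D3(BJ)/def2-SVP to B3LYP-D3(BJ)/6-31G(d)//B3LYP-D3(BJ)/def2-SVP, in electronic energy in the gas phase, moves the barrier, counted from the separated molecules, by 0.3 kcal/mol, which counts as about the same. With another functional, going from B3LYP-D3(BJ)/def2-SVP to M06-2X/6-31G(d)//B3LYP-D3(BJ)/def2-SVP, in electronic energy in the gas phase, raises the barrier, counted from the separated molecules, by 2.8 kcal/mol. And at a triple-zeta level, going from B3LYP-D3(BJ)/def2-SVP to ωB97X-D/def2-TZVP//B3LYP-D3(BJ)/def2-SVP, in electronic energy in the gas phase, raises the barrier, counted from the separated molecules, by 9.2 kcal/mol.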